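`C[CH:2]=[N+:6]=[N-:5].Cc1ccc(C[C:9]#[CH:1])cc1`

Five atoms form the ring in which the bonds change: C2, N6, N5, C1 and C9. Nobody need take that ring on trust: it can be read off the drawing. The reaction as drawn is `C[CH:2]=[N+:6]=[N-:5].Cc1ccc(C[C:9]#[CH:1])cc1>>Cc1ccc(C[C:9]2=[CH:1][N:5]=[N:6][C@@H:2]2C)cc1`. As drawn, from left to right, this step is a 1,3-dipolar cycloaddition of a diazo compound to an alkyne.

Check the left side atom by atom. In the diazo compound, C2 carries a methyl group and one hydrogen and is double-bonded to N6. N6 bears the positive formal charge and is double-bonded to N5, which bears the negative one. In the alkyne, C1 is the terminal carbon and holds one hydrogen. It is triple-bonded to C9, and C9 carries a methylene group that joins it to a benzene ring with a methyl group at the para position.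

Now check the right side. C2 is bonded to C9 and N5 to C1, so a ring closes, and it holds those same five atoms. Two bonds form, C2-C9 and N5-C1. C2-N6 drops to a single bond and C9-C1 drops to a double bond. Neither N5 nor N6 carries a formal charge on the right.

A sceptic wants the terms of every figure settled: unless something else is named, barriers are counted from the complex of the two partners and given in electronic energy, in the gas phase, at B3LYP-D3(BJ)/def2-SVP. By bond order is meant the Wiberg bond order in the IAO basis, by charge the IAO charge.

Take C2 and C9, then N5 and C1: how far apart do they stand, and at what energy? 3% of the way along the stretch of the path in which the bonds change, the electronic energy at B3LYP-D3(BJ)/def2-SVP in the gas phase lies 9.2 kcal/mol above the complex of the two partners; C2-C9 measures 2.64 Å (bond order 0.06), N5-C1 measures 2.59 Å (0.06).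

Where does the transition state lie? 32% of the stretch of the path in which the bonds change lies before the transition state. And how far have the bonds come there? Judged by how far the bond changes have come at the transition state, 26% on average (under 40% early, over 60% late), the transition state is early; the per cent of the stretch says where it lies on the way, which is another measure.

How high is that transition state? The calculation arrives at a barrier that comes to 16.9 kcal/mol above the complex of the two partners, in electronic energy at B3LYP-D3(BJ)/def2-SVP in the gas phase. Beside it stands a barrier that comes to 19.0 kcal/mol above the complex of the two partners, in electronic energy at ωB97M-V/def2-TZVP//B3LYP-D3(BJ)/def2-SVP in the gas phase.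

Along the path the bonds change in one stage.

And on the other side of the transition state, what do C2-C9 and N5-C1 measure? 73% of the way along the stretch of the path in which the bonds change, the electronic energy at B3LYP-D3(BJ)/def2-SVP in the gas phase lies 15.0 kcal/mol below the complex of the two partners; C2-C9 measures 1.74 Å (bond order 0.86), N5-C1 measures 1.91 Å (0.76). At 73% of that stretch the path is not yet at its end: the energy there lies 35.9 kcal/mol above the minimum at the product end of the path. The step has a reaction energy that comes to -50.9 kcal/mol between the minima at the two ends of the path, in electronic energy at B3LYP-D3(BJ)/def2-SVP in the gas phase.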